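Both paths start from the same two molecules, `[N-:6]=[N+:7]=[O:2]` and `COC(C[C:3]#[CH:4])OC`, and both are built on one plan. The three-atom chain runs from N6 through N7 to O2, and its two ends are the atoms that take up new bonds. The second molecule offers the triple bond between C3 and C4. C3 carries the side chain, a methylene group joined to a carbon with two methoxy groups, and C4 carries a hydrogen. Each end of the chain bonds to one carbon of the triple bond, and a ring of five atoms closes: O2, N7, N6 and the two carbons. As drawn, the side chain takes no part in the bond changes and comes through both paths intact.

The fork lies in which end meets which carbon. One way is drawn as `[N-:6]=[N+:7]=[O:2].COC(C[C:3]#[CH:4])OC>>COC(C[c:3]1[o:2][n:7][n:6][cH:4]1)OC`. Here O2-C3 forms and N6-C4 forms, and the product is `COC(Cc1cnno1)OC`, with the ring oxygen attached to the substituted carbon: this is the substituted carbon at oxygen path. The other way is drawn as `[N-:6]=[N+:7]=[O:2].COC(C[C:3]#[CH:4])OC>>COC(C[c:3]1[n:6][n:7][o:2][cH:4]1)OC`. Here O2-C4 forms and N6-C3 forms, and the product is `COC(C[c:3]1[cH:4][o:2][n:7][n:6]1)OC`, with the ring nitrogen N6 attached to the substituted carbon: this is the substituted carbon at nitrogen path.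

For what follows, the bond orders are of Wiberg's kind, in the IAO basis, at B3LYP-D3(BJ)/def2-SVP. The drawn structures leave three questions open. How far have the new bonds come at each transition state? How high is each barrier? And what, if anything, sets the two transition states apart?

On the substituted carbon at oxygen path, the optimised transition state holds the reacting atoms in a ring of five atoms. What has happened to the two new bonds there? O2-C3 has made 22% of its change in bond order at the transition state of the substituted carbon at oxygen path, and N6-C4 has made 31% of its change in bond order. On average the two forming bonds stand at 26% of their change in bond order.

The substituted carbon at nitrogen path has a transition state of the same shape, again a ring of five atoms, with the atoms paired the other way round. O2-C4 has made 25% of its change in bond order at the transition state of the substituted carbon at nitrogen path, and N6-C3 has made 29% of its change in bond order. On average the two forming bonds stand at 27% of their change in bond order.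

With both transition states in view, the question of height comes next. The level is ωB97M-V/def2-TZVP//B3LYP-D3(BJ)/def2-SVP in the gas phase, the energies are given in electronic energy and a barrier is counted from the separated molecules, unless something else is named. In the calculation, the barrier in electronic energy above the separated molecules at ωB97M-V/def2-TZVP//B3LYP-D3(BJ)/def2-SVP in the gas phase on the substituted carbon at nitrogen path, 28.4 kcal/mol, and that on the substituted carbon at oxygen path, 27.9 kcal/mol, are about the same. Does that separation name one path? The barrier in electronic energy above the separated molecules at ωB97M-V/def2-TZVP//B3LYP-D3(BJ)/def2-SVP in the gas phase of the substituted carbon at oxygen path and that of the substituted carbon at nitrogen path lie 0.5 kcal/mol apart, which counts as about the same, and the substituted carbon at oxygen path and the substituted carbon at nitrogen path lie too close to name a winner.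

What, then, sets the transition states apart? As for position on the path, the transition state is early in both paths. On the progress of the new bonds, the mean share of their change in bond order that the two forming bonds have made at the transition state of the substituted carbon at nitrogen path, 27%, and that at the transition state of the substituted carbon at oxygen path, 26%, are about the same. A separate question concerns synchronicity. The synchronicity at the transition state of the substituted carbon at nitrogen path, 0.91, is larger than that at the transition state of the substituted carbon at oxygen path, 0.83.

The two products carry the side chain on different ring positions, and the overall change comes next. For the two rings, the reaction energy in electronic energy between the separate, relaxed molecules of the two sides at ωB97M-V/def2-TZVP//B3LYP-D3(BJ)/def2-SVP in the gas phase on the substituted carbon at nitrogen path, -46.5 kcal/mol, and that on the substituted carbon at oxygen path, -47.3 kcal/mol, are about the same. One further comparison uses the level of the geometries themselves: the barrier in electronic energy above the separated molecules at B3LYP-D3(BJ)/def2-SVP in the gas phase on the substituted carbon at nitrogen path, 23.2 kcal/mol, and that on the substituted carbon at oxygen path, 22.4 kcal/mol, are about the same.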